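Look at what the forecaster had in front of it: `COC(=O)C[N+:9](=[CH2:1])[O-:5].C[C:7]1=[C:6](C)C(=O)OC1=O>>COC(=O)C[N:9]1[CH2:1][C@:7]2(C)C(=O)OC(=O)[C@:6]2(C)[O:5]1`. What was its first thought? The forecaster thought that C1 and O5 should add across the double bond between C7 and C6. As drawn, from left to right, this step is a 1,3-dipolar cycloaddition of a nitrone to an alkene. Partner A is `[CH2:1]=[N+:9]([O-:5])CC(=O)OC`, which bears C1, O5 and N9, and partner B is `C[C:7]1=[C:6](C)C(=O)OC1=O`, which bears C6 and C7.

Now read the drawing with me. In partner A, N9 carries a formal positive charge, a double bond to C1 and a single bond to O5, and O5 carries the formal negative charge. N9 also bears a side chain that ends in an ester group, while C1 has only its two hydrogens. Partner B is a five-membered ring. You find C7 and C6 joined by a double bond, with one methyl group on each, and beside them two carbonyl groups linked through the ring oxygen. Which bonds must change? Two bonds form, C1-C7 and O5-C6, and a new ring closes through C1, C7, C6, O5 and N9. C1-N9 drops to a single bond, and so does C7-C6.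

What did the forecaster make of all this? The forecaster reasoned that the unsubstituted C1 would be the more reactive end of partner A. It reasoned that the two carbonyl groups would leave partner B poor in electrons. From this the forecaster expected the carbon-carbon bond to be the shorter forming bond at the transition state, and it expected the oxygen-carbon bond to be the longer one. It reasoned that both new bonds would be made at carbons bearing methyl groups, and that this should slow the step. The barrier above the complex should carry that cost, it reasoned. The forecaster pictured both bonds as still stretched, and it concluded that the transition state would be central.

So what does the calculation say? The path runs in one stage. At the saddle point the reacting atoms form a ring of five atoms, in the endo shape.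

Start with the carbon-carbon bond. The optimised path has C1-C7 measuring 1.55 Å at the product end of the path and C1-C7 measuring 2.03 Å at the transition state. The forecast of 2.15 Å for C1-C7 is 0.12 Å longer than the calculated value and counts as a hit. Turn now to the carbon-oxygen bond, where you find O5-C6 measuring 1.45 Å at the product end of the path and O5-C6 measuring 2.07 Å at the transition state. The forecast of 2.35 Å for O5-C6 is 0.28 Å longer than the calculated value.

How far have the bonds come? You need one definition here: by bond order is meant the Wiberg bond order in the IAO basis, by charge the IAO charge, at B3LYP-D3(BJ)/def2-SVP. The saddle point carries C1-C7 with a bond order of 0.47 at the transition state and O5-C6 with a bond order of 0.36. Among the bonds already present in the partners, you read C1-N9 with a bond order of 1.31, C7-C6 with a bond order of 1.30 and N9-O5 with a bond order of 1.22. C1-C7 stands at 49% of its change in bond order, and O5-C6 stands at 38% of its change in bond order. The two forming bonds have made 43% of their change in bond order on average. The blind forecast that the transition state would be central holds: the saddle point is central.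

Where does the charge go meanwhile? Partner A has given up 0.10 e of charge at the transition state, and partner B has taken up 0.10 e of charge at the transition state. At the oxygen terminus you can compare O5 with a charge of -0.50 e at the reactant end of the path with O5 with a charge of -0.39 e at the transition state. At the carbon terminus you can compare C1 with a charge of -0.25 e at the reactant end of the path with C1 with a charge of -0.16 e at the transition state.

Now the energies, and you need the convention for reading them: unless the sentence names something else, read every energy as free energy (harmonic, 1 M) at ωB97M-V/def2-TZVP on geometries from B3LYP-D3(BJ)/def2-SVP in the gas phase and every barrier as measured from the complex of the two partners. What does it cost to bring each partner to its saddle-point shape? The electronic distortion energy of partner B at B3LYP-D3(BJ)/def2-SVP in the gas phase, 14.5 kcal/mol, is smaller than that of partner A, 18.6 kcal/mol. Against those costs stands an electronic interaction energy of -32.6 kcal/mol between the two distorted partners at the transition state at B3LYP-D3(BJ)/def2-SVP in the gas phase. From one end of the path to the other, the step comes to a -16.5 kcal/mol reaction energy between the minima at the two ends of the path, in free energy (harmonic, 1 M) at ωB97M-V/def2-TZVP//B3LYP-D3(BJ)/def2-SVP in the gas phase.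

And how high is the climb? The calculation gives a barrier of 19.8 kcal/mol above the complex of the two partners, in free energy (harmonic, 1 M) at ωB97M-V/def2-TZVP//B3LYP-D3(BJ)/def2-SVP in the gas phase. The blind forecast of 22.0 kcal/mol for the barrier in free energy (harmonic, 1 M) above the complex of the two partners at ωB97M-V/def2-TZVP//B3LYP-D3(BJ)/def2-SVP in the gas phase lies 2.2 kcal/mol over the calculated value.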